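`C[C@@:1]12[CH:9]=[CH:8][C@@H:10]([CH2:6][CH2:11]1)[C:3](C#N)=[C:2]2C`

Notes on one step, for later.

Start with the drawing. C1 is a bridgehead carbon with a methyl group on it, and C10, the other bridgehead, carries a hydrogen. Next to C1 sits C2, which has the second methyl group; next to C10 sits C3, which has the cyano group. C2 and C3 are joined by a double bond. C9 and C8 form the other double bond, with C9 on C1 and C8 on C10. The third bridge is the saturated pair C11 and C6, with C11 on C1 and C6 on C10. So the two ends of that bridge hang on bridgeheads with different substituents.

The whole step as drawn: `C[C@@:1]12[CH:9]=[CH:8][C@@H:10]([CH2:6][CH2:11]1)[C:3](C#N)=[C:2]2C>>C[c:1]1[cH:9][cH:8][cH:10][c:3](C#N)[c:2]1C.[CH2:6]=[CH2:11]`. As drawn, from left to right, this step is a retro-Diels-Alder loss of an alkene from a bicyclooctadiene to an arene. Reading the two sides, C1-C11 and C10-C6 break, two bonds in all. C6-C11 rises to a double bond, and that pair leaves as `C=C`. The ring through C1, C2, C3, C10, C8 and C9 has six members, and it stays as the ring of `Cc1cccc(C#N)c1C`, with both methyl groups and the cyano group still in place.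

What is open? How high is the barrier for this one saddle point at each level at hand? How far does each change of level shift it? And on which side of zero does the reaction energy come out at each of them?

Energies now. Here the level is B3LYP-D3(BJ)/def2-SVP in the gas phase, energies are told in electronic energy and a barrier is measured from the reactant at its lowest located minimum, save where something else is named. This is also the level at which the saddle point and the minima on both sides were optimised; each other level below is a single point on those geometries.

Shifts come before barriers in these notes. Take the dispersion term on its own for this saddle point: at B3LYP-D3(BJ)/def2-SVP, in electronic energy, the D3(BJ) dispersion term lowers the barrier, counted from the reactant at its lowest located minimum, by 1.3 kcal/mol. A change of basis set comes next: in electronic energy in the gas phase, the change from B3LYP-D3(BJ)/def2-SVP to B3LYP-D3(BJ)/def2-TZVP//B3LYP-D3(BJ)/def2-SVP lowers the barrier, counted from the reactant at its lowest located minimum, by 2.6 kcal/mol. Then a change of functional on the same basis set: in electronic energy in the gas phase, the change from B3LYP-D3(BJ)/def2-SVP to PBE0-D3(BJ)/def2-SVP//B3LYP-D3(BJ)/def2-SVP raises the barrier, counted from the reactant at its lowest located minimum, by 6.2 kcal/mol. Two levels remain for this step. With the first of them, in electronic energy in the gas phase, the change from B3LYP-D3(BJ)/def2-SVP to ωB97M-V/def2-TZVP//B3LYP-D3(BJ)/def2-SVP raises the barrier, counted from the reactant at its lowest located minimum, by 6.5 kcal/mol. With the second, in electronic energy in the gas phase, the change from B3LYP-D3(BJ)/def2-SVP to ωB97X-D/def2-TZVP//B3LYP-D3(BJ)/def2-SVP raises the barrier, counted from the reactant at its lowest located minimum, by 6.7 kcal/mol.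

Now the barriers themselves, level by level, in the same order. With the saddle point and the minima on both sides kept as optimised at B3LYP-D3(BJ)/def2-SVP, the barrier in electronic energy above the reactant at its lowest located minimum in the gas phase comes to 29.5 kcal/mol at B3LYP-D3(BJ)/def2-SVP, 30.8 kcal/mol at B3LYP/def2-SVP, 26.9 kcal/mol at B3LYP-D3(BJ)/def2-TZVP, 35.7 kcal/mol at PBE0-D3(BJ)/def2-SVP, 36.0 kcal/mol at ωB97M-V/def2-TZVP and 36.2 kcal/mol at ωB97X-D/def2-TZVP.

Last, the energy between the two sides of the step, in that order again. The step has a reaction energy of 0.9 kcal/mol in electronic energy between the separate, relaxed molecules of the two sides at B3LYP-D3(BJ)/def2-SVP in the gas phase. Next to it stands a reaction energy of -7.1 kcal/mol in electronic energy between the separate, relaxed molecules of the two sides at B3LYP/def2-SVP//B3LYP-D3(BJ)/def2-SVP in the gas phase. The change of basis set brings a reaction energy of -5.2 kcal/mol in electronic energy between the separate, relaxed molecules of the two sides at B3LYP-D3(BJ)/def2-TZVP//B3LYP-D3(BJ)/def2-SVP in the gas phase. Then comes a reaction energy of 10.9 kcal/mol in electronic energy between the separate, relaxed molecules of the two sides at PBE0-D3(BJ)/def2-SVP//B3LYP-D3(BJ)/def2-SVP in the gas phase. For the same molecules the calculation has a reaction energy of 4.5 kcal/mol in electronic energy between the separate, relaxed molecules of the two sides at ωB97M-V/def2-TZVP//B3LYP-D3(BJ)/def2-SVP in the gas phase. The list closes with a reaction energy of 2.5 kcal/mol in electronic energy between the separate, relaxed molecules of the two sides at ωB97X-D/def2-TZVP//B3LYP-D3(BJ)/def2-SVP in the gas phase.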